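`CC(=O)N(C)[C:9]1=[C:5](C)[CH2:6][N:3]=[N:2][CH2:8]1>>CC(=O)N(C)[C:9]([C:5](C)=[CH2:6])=[CH2:8].[N:3]#[N:2]`

`CCOC(=O)[C:9]1=[C:5](C)[CH2:6][N:3]=[N:2][CH2:8]1>>CCOC(=O)[C:9]([C:5](C)=[CH2:6])=[CH2:8].[N:3]#[N:2]`

One class holds both reactions shown: taken from left to right as drawn, either one is a retro-Diels-Alder loss of dinitrogen from a 3,6-dihydropyridazine to a diene.

Both the acetyl(methyl)amino member and the ethoxycarbonyl member have on the left-hand side a six-membered ring of C9, C5, C6, N3, N2 and C8, with a methyl group on C5. On the right-hand side of each stand two molecules: an open-chain diene and dinitrogen. The ring bonds C6-N3 and C8-N2 break, and the right-hand side holds no ring. N2 and N3 form the dinitrogen molecule, in which N2-N3 rises to a triple bond. In the diene, C6-C5 and C9-C8 each rise to a double bond, while C5-C9 drops to a single bond. C6 and C8 are the methylene ends of the diene. The one group changed from one member to the other stands on C9: the acetyl(methyl)amino group, bound through its nitrogen, or the ethoxycarbonyl group, bound through its carbonyl carbon. On the left-hand side this group sits on a ring atom of the double bond C5-C9, next to C8, the carbon of the breaking bond C8-N2. On the right-hand side it sits on the inner diene carbon C9, an atom of both C9-C8 and C5-C9.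

What is compared throughout is the electronic reaction energy at B3LYP-D3(BJ)/def2-SVP; one definition serves both members: right-hand side less left-hand side, taken between the separate, relaxed molecules of the two sides; the four numbers rest on the structures optimised in the gas phase; which member has the lower, that is the more negative, reaction energy is said only for differences above 1.0 kcal/mol.

In the gas phase, -30.0 kcal/mol is computed as the reaction energy of the acetyl(methyl)amino member, -25.8 kcal/mol as that of the ethoxycarbonyl member: a difference of 4.2 kcal/mol, and the acetyl(methyl)amino member lies lower.

The reaction energies in a conductor-like polarizable continuum model of toluene are -27.8 kcal/mol (the acetyl(methyl)amino member) and -23.9 kcal/mol (the ethoxycarbonyl member); the acetyl(methyl)amino member's reaction energy is the lower of the two, by 3.9 kcal/mol.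

Run the ethoxycarbonyl member's reaction forwards and the acetyl(methyl)amino member's backwards, on paper: the energy of that exchange is the ethoxycarbonyl member's reaction energy less the acetyl(methyl)amino member's.

The shifts from the gas phase to the conductor-like model of toluene are +2.2 kcal/mol (the acetyl(methyl)amino member) and +1.9 kcal/mol (the ethoxycarbonyl member); with its sign, the difference is +4.2 kcal/mol before and +3.9 kcal/mol after the change, 0.3 kcal/mol apart.

From 253 reactions of this class 315 pairs were formed and counted: by size, reaction energies shift by 1.7 kcal/mol in the median and differences change by 0.2 kcal/mol; eight in ten differences change by no more than 0.4 kcal/mol; 240 pairs can be ranked in the gas phase, and in the conductor-like model of toluene the ranking is unchanged in 233, reversed in none and lost, as too close, in 7; this pair is part of that count.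

For a pair of the class that was not counted, the difference in the gas phase is kept as the estimate in the conductor-like model of toluene, with 0.4 kcal/mol either way covering eight cases out of ten; the lower member stays the lower in 233 of 240 pairs that can be ranked; single reaction energies are shifted at least twice as much, 1.7 kcal/mol against 0.2 kcal/mol in the median; the 0.4 kcal/mol reflects how the differences scatter, not how accurate the continuum model is.

This pair: a change of 0.3 kcal/mol in the difference, within the 0.4 kcal/mol that covers eight pairs in ten; and the acetyl(methyl)amino member keeps the lower reaction energy from the gas phase to the conductor-like model of toluene.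

How often such an estimate holds was counted on some computed cases of the class; for further cases it may hold less often.

B3LYP-D3(BJ)/def2-SVP puts the gas-phase reaction energies too high: on the same geometries ωB97M-V/def2-TZVP gives -35.8 kcal/mol for the acetyl(methyl)amino member and -31.8 kcal/mol for the ethoxycarbonyl member.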